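`CC[C:9]#[N+:7][N-:6]/[C:5](C1CC1)=[N:8]/C`

The one bond that has to be made here is C9-N8, and no bond has to be broken, in the reaction as drawn: `CC[C:9]#[N+:7][N-:6]/[C:5](C1CC1)=[N:8]/C>>CC[c:9]1[n:7][n:6][c:5](C2CC2)[n:8]1C`. The step drawn here, read from left to right, is a ring closure of an N-imidoyl nitrile imine to a 4H-1,2,4-triazole.

The reactant can be read atom by atom. C9 carries the ethyl group and is drawn with a triple bond to N7, which bears the formal positive charge. N7 is joined to N6, which bears the formal negative charge. N6 is joined by a single bond to C5. C5 carries the cyclopropyl group and is drawn with a double bond to N8, and N8 carries the methyl group. The chain of atoms therefore runs C9, N7, N6, C5, N8, so a bond between its two end atoms closes a ring.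

The product is drawn with no formal charges and holds a five-membered ring. The five atoms of that chain are its ring atoms. The ethyl group stays on C9, the cyclopropyl group on C5 and the methyl group on N8, which is now bonded to both C5 and C9. In the reactant, C9-N7 is drawn triple, N6-C5 single and C5-N8 double; in the product, all three are bonds of the new ring.

Two matters stand open: the height of the barrier and the place of the transition state on the path. The discussion here is confined to this one computed path. Unless the sentence names something else, read every energy as electronic energy at B3LYP-D3(BJ)/def2-SVP in the gas phase and every barrier as measured from the minimum at the reactant end of the path. By bond order is meant the Wiberg bond order in the IAO basis. The path has a single stage.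

The atoms to look at are C9 and N8: at 1% of the stretch of the path in which the bonds change, the electronic energy at B3LYP-D3(BJ)/def2-SVP in the gas phase is 3.8 kcal/mol above the minimum at the reactant end of the path, with C9-N8 at 2.64 Å (bond order 0.12).

How high is the barrier along this path? The calculation finds a barrier of 4.0 kcal/mol above the minimum at the reactant end of the path, in electronic energy at B3LYP-D3(BJ)/def2-SVP in the gas phase. The second level of theory gives a barrier of 3.0 kcal/mol above the minimum at the reactant end of the path, in electronic energy at ωB97M-V/def2-TZVP//B3LYP-D3(BJ)/def2-SVP in the gas phase.

Where does the transition state lie? The transition state is reached at 13% of the stretch of the path in which the bonds change.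

How far has the forming bond come at that point? Early or late is judged here by the bond order: the forming bond has come 10% of its way at the transition state (early under 40%, late over 60%), which makes it early; the place on the way, in per cent of the stretch, is a second measure.

Look again at C9 and N8: at 25% of the stretch of the path in which the bonds change, the electronic energy at B3LYP-D3(BJ)/def2-SVP in the gas phase is 3.6 kcal/mol above the minimum at the reactant end of the path, with C9-N8 at 2.38 Å (bond order 0.25).

From the point at 25% of that stretch the energy has 60.1 kcal/mol yet to fall to the minimum at the product end of the path. The step has a reaction energy of -56.5 kcal/mol between the minima at the two ends of the path, in electronic energy at B3LYP-D3(BJ)/def2-SVP in the gas phase. B3LYP-D3(BJ)/def2-SVP puts this step's reaction energy too high: on the same geometries ωB97M-V/def2-TZVP gives -63.8 kcal/mol.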